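Good morning, everyone; here is the step we will walk through today: `COC(=O)[C:6]1=[C:2](c2cccc(OC)c2)[O:3][C:4](=[O:10])[C:8]1=[O:5]>>COC(=O)[C:6]([C:2](c1cccc(OC)c1)=[O:3])=[C:8]=[O:5].[C-:4]#[O+:10]`. The forecaster's first thought was that C4-C8 should be intrinsically weak because it joins two adjacent carbonyl carbons. That bond was expected to lengthen first and to be far advanced at the transition state. What about O3-C4? The forecaster judged it the stronger bond and expected it to be stretched but still clearly bonding at that point. The carbon monoxide should depart only after the carbon-carbon bond had largely let go.

The step drawn here, read from left to right, is a loss of carbon monoxide from a furan-2,3-dione to an alpha-oxoketene. You can read the frame yourself from the drawing, so count the atoms as you go. The ring has five atoms: C2, O3, C4, C8 and C6. C4 carries O10, C8 carries O5, the aryl group stands on C2 and the ester group on C6. The bonds that break are O3-C4 and C4-C8, and C4 leaves with O10. What stays behind? O3 ends as the ketone oxygen on C2, and C8 ends as the central carbon of the ketene, bonded to C6 and O5.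

How high should the climb be? The forecaster reasoned that the ester group should stabilise the developing ketene by conjugation. The aryl ring was thought to stabilise the emerging aryl ketone. These two effects and the freedom gained by a leaving diatomic should keep the barrier in check. And the look of the transition state? The forecaster pictured one bond well broken and the other only partly broken. It also assumed a reaction close to thermoneutral in enthalpy. It concluded that the transition state should lie roughly midway between reactant and product.

Now turn to the calculation. The path has a single stage. Take the carbon-carbon bond of the ring: the path starts from C4-C8 at 1.54 Å at the reactant end of the path and reaches C4-C8 at 2.08 Å at the transition state. The forecast of 2.05 Å for C4-C8 came out 0.03 Å too short, which counts as a hit. And the carbon-oxygen bond? You begin with O3-C4 at 1.38 Å at the reactant end of the path and arrive at O3-C4 at 2.07 Å at the transition state. On this distance, the forecast of 1.65 Å for O3-C4 came out 0.42 Å too short.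

To go beyond distances you need a convention: by bond order is meant the Wiberg bond order in the IAO basis, by charge the IAO charge, at B3LYP-D3(BJ)/def2-SVP. How far have the two bonds come? The bond order of O3-C4 at the transition state, 0.24, is smaller than that of C4-C8, 0.36. In terms of progress, O3-C4 has covered 76% of the way to its product bond order at the transition state, and C4-C8 has covered 60% of the way to its product bond order. The forecast that C4-C8 would break ahead of O3-C4 does not hold. What does the leaving unit look like at this point? The structure has a C4-O10 bond order of 2.40, and at the ketene end you find a C8-O5 bond order of 1.98 with a C8-C6 bond order of 1.38. On the aryl side you see an O3-C2 bond order of 1.60 and a C6-C2 bond order of 1.12. Follow the charge on the leaving carbon: you go from C4 with a charge of 0.47 e at the reactant end of the path to C4 with a charge of 0.27 e at the transition state. Beside it, the ring oxygen takes you from O3 with a charge of -0.31 e at the reactant end of the path to O3 with a charge of -0.40 e at the transition state. The neighbouring carbon takes you from C8 with a charge of 0.30 e at the reactant end of the path to C8 with a charge of 0.44 e at the transition state. Along the path O3-C4 changes before C4-C8. The two breaking bonds have made 68% of their change in bond order on average at the transition state, with a synchronicity of 0.88 at the transition state. The blind forecast that the transition state would be central does not hold: this is a late transition state.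

That leaves the energies. What follows is enthalpy at ωB97M-V/def2-TZVP on geometries from B3LYP-D3(BJ)/def2-SVP in the gas phase wherever nothing else is named, with each barrier counted from the reactant at its lowest located minimum. The step as a whole carries a 10.5 kcal/mol reaction energy in enthalpy between the separate, relaxed molecules of the two sides at ωB97M-V/def2-TZVP//B3LYP-D3(BJ)/def2-SVP in the gas phase. At this level, the step is more endothermic than the nearly thermoneutral reaction that the forecaster assumed. What does a continuum around the molecule do to the barrier? Going from the gas phase to a conductor-like polarizable continuum model of acetonitrile at B3LYP-D3(BJ)/def2-SVP, in electronic energy, moves the barrier, counted from the reactant at its lowest located minimum, by 0.9 kcal/mol, which counts as about the same. With the second continuum model, going from the gas phase to the SMD (solvation model based on density) continuum model of acetonitrile at B3LYP-D3(BJ)/def2-SVP, in electronic energy, raises the barrier, counted from the reactant at its lowest located minimum, by 1.9 kcal/mol. A second solvent gives you the same test. Going from the gas phase to a conductor-like polarizable continuum model of toluene at B3LYP-D3(BJ)/def2-SVP, in electronic energy, moves the barrier, counted from the reactant at its lowest located minimum, by 0.5 kcal/mol, which counts as about the same. Likewise, going from the gas phase to the SMD (solvation model based on density) continuum model of toluene at B3LYP-D3(BJ)/def2-SVP, in electronic energy, raises the barrier, counted from the reactant at its lowest located minimum, by 1.6 kcal/mol. And the height of the climb itself, method by method? On the geometries optimised at B3LYP-D3(BJ)/def2-SVP, the saddle point's and those of the minima on both sides, the barrier in enthalpy above the reactant at its lowest located minimum in the gas phase comes to 30.2 kcal/mol at B3LYP-D3(BJ)/def2-SVP, 26.8 kcal/mol at M06-2X/6-311+G(d,p), 30.4 kcal/mol at M06-2X/6-31G(d), 36.5 kcal/mol at PBE0-D3(BJ)/def2-SVP and 27.0 kcal/mol at ωB97M-V/def2-TZVP. The blind forecast of 27.0 kcal/mol for the barrier in enthalpy above the reactant at its lowest located minimum at ωB97M-V/def2-TZVP//B3LYP-D3(BJ)/def2-SVP in the gas phase came out exactly right, which counts as a hit.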